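`Cl[C:1]([O:2][CH2:4][CH:7]=[CH2:8])=[CH2:5]`

Two bonds carry this rearrangement: C5-C8 forms, and O2-C4 breaks. The starting material is `Cl[C:1]([O:2][CH2:4][CH:7]=[CH2:8])=[CH2:5]`, an allyl group hung on oxygen O2, which in turn sits on C1 of a vinyl unit that also bears the chlorine. The product is `Cl[C:1](=[O:2])[CH2:5][CH2:8][CH:7]=[CH2:4]`, an acid chloride with a butenyl chain. Reading the two drawings side by side, four other bonds have to shuffle. C1-O2 rises to a double bond and becomes the carbonyl. C4-C7 rises to a double bond and becomes the new terminal alkene. C5-C1 drops to a single bond, and C7-C8 drops to a single bond. The six reacting atoms C1, O2, C4, C7, C8 and C5 make up a ring in the transition state, and the calculation finds that ring as a chair.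

What does a chemist want to know from such a path? Where along it does the top of the hill lie? How high is that top? And do the carbon-carbon bond and the carbon-oxygen bond change hand in hand, or one after the other?

Two conventions are needed for what follows. On the bonds, by bond order is meant the Wiberg bond order in the IAO basis. On the energies, the level is B3LYP-D3(BJ)/def2-SVP in the gas phase and the energies are given in electronic energy, unless something else is named; a barrier is counted from the minimum at the reactant end of the path.

Start on the reactant side and look at the two ends of the six-atom ring: the gap between the methylene carbons C5 and C8, and the link from the oxygen to the allyl carbon. The calculation gives a point there: at 26% of the stretch of the path in which the bonds change the electronic energy at B3LYP-D3(BJ)/def2-SVP in the gas phase is 16.0 kcal/mol above the minimum at the reactant end of the path, with C5-C8 at 2.54 Å (bond order 0.16), O2-C4 at 1.76 Å (0.60).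

The next thing to ask is where the top comes. According to the calculation, the transition state comes at 35% of the stretch of the path in which the bonds change. The height of that top comes out as a 17.4 kcal/mol barrier in electronic energy above the minimum at the reactant end of the path at B3LYP-D3(BJ)/def2-SVP in the gas phase. On the same geometries the calculation also gives a 22.5 kcal/mol barrier in electronic energy above the minimum at the reactant end of the path at ωB97M-V/def2-TZVP//B3LYP-D3(BJ)/def2-SVP in the gas phase.

Now to the question of sequence for the two bonds that are made and broken. The calculation finds that along the path C5-C8 lags behind O2-C4.

What is left is the product end. There the things to look at are the same two distances, now with the acid chloride and its butenyl chain in mind, and the energy relative to the start. By the calculation, at 99% of the stretch of the path in which the bonds change the electronic energy at B3LYP-D3(BJ)/def2-SVP in the gas phase is -18.0 kcal/mol above the minimum at the reactant end of the path, with C5-C8 at 1.64 Å (bond order 0.91), O2-C4 at 2.45 Å (0.03).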